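`COC(OC)[C:8](=[O:1])[CH:9]=[C:10]=[O:4].C[CH:3]=[O:2]>>COC(OC)[C:8]1=[CH:9][C:10](=[O:4])[O:2][C@@H:3](C)[O:1]1`

`COC(OC)[C:8](=[O:1])[CH:9]=[C:10]=[O:4].FC(F)(F)[CH:3]=[O:2]>>COC(OC)[C:8]1=[CH:9][C:10](=[O:4])[O:2][C@H:3](C(F)(F)F)[O:1]1`

The two reactions shown share their class: either one, taken from left to right as drawn, is a [4+2] cycloaddition of an alpha-oxoketene with a carbonyl compound to a 1,3-dioxin-4-one.

The left-hand side of the methyl member and of the trifluoromethyl member holds the same alpha-oxoketene: a carbon C8 that bears a dimethoxymethyl group and the ketone oxygen O1, joined through C9 to the ketene carbon C10 with its oxygen O4. Beside it stands an aldehyde in each case, with its carbonyl carbon C3 and its carbonyl oxygen O2. The right-hand side of each member is one molecule, built around a six-membered ring. That ring runs from C8 through C9, C10, O2 and C3 to O1 and closes back on C8. Two bonds are new on the right-hand side, the same two in both members: O1-C3 forms, joining the ketone oxygen to the aldehyde carbon, and C10-O2 forms, joining the ketene carbon to the aldehyde oxygen. O1-C8 drops to a single bond, C9-C10 drops to a single bond, and C3-O2 drops to a single bond. C8-C9 rises to a double bond. Every pair of atoms bonded on the left-hand side is still bonded on the right-hand side. The one group that is changed is the substituent on C3: methyl in the methyl member, trifluoromethyl in the trifluoromethyl member. It stands directly on an atom whose bonds change, on each side of the reaction. On the left-hand side C3 holds it beside a hydrogen and O2; on the right-hand side C3 is the ring atom between O1 and O2, and the group stands on that ring atom.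

Reaction energies are ranked with their signs, the more negative being the lower, and not ranked at 1.0 kcal/mol or less apart; right-hand side less left-hand side, taken between the separate, relaxed molecules of the two sides: that is either member's reaction energy; the four numbers rest on the structures optimised at B3LYP-D3(BJ)/def2-SVP; neither the kind of energy nor the medium changes: each number is an electronic reaction energy in the gas phase.

Taken at B3LYP/def2-SVP, the reaction energy is -25.2 kcal/mol in the methyl member's case and -27.8 kcal/mol in the trifluoromethyl member's; the difference comes to 2.6 kcal/mol, and the lower value belongs to the trifluoromethyl member.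

The reaction energies at B3LYP-D3(BJ)/def2-SVP are -29.4 kcal/mol (the methyl member) and -32.8 kcal/mol (the trifluoromethyl member); the trifluoromethyl member's reaction energy is the lower of the two, by 3.4 kcal/mol.

Subtracting the methyl member's reaction energy from the trifluoromethyl member's gives the energy of a formal exchange: the trifluoromethyl member's reaction forwards, the methyl member's backwards.

On going from B3LYP/def2-SVP to B3LYP-D3(BJ)/def2-SVP the reaction energy of the methyl member shifts by -4.2 kcal/mol, the one of the trifluoromethyl member by -5.0 kcal/mol; the difference was -2.6 kcal/mol and becomes -3.4 kcal/mol: a change of 0.8 kcal/mol.

Within the class (828 counted pairs from 470 reactions), one reaction energy shifts by 5.6 kcal/mol and a pair's difference by 0.5 kcal/mol (median sizes); in eight pairs out of ten the difference changes by 1.1 kcal/mol at most; ranking is possible at B3LYP/def2-SVP for 572 pairs: at B3LYP-D3(BJ)/def2-SVP the ranking comes out the same in 503, opposite in 1, too close to call in 68; this pair is one of the pairs counted for the class.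

Looking ahead to the next pair of this class, take the difference as it stands at B3LYP/def2-SVP and use that value at B3LYP-D3(BJ)/def2-SVP: eight pairs out of ten stay within 1.1 kcal/mol; in 503 of the 572 ranked pairs the lower member stays the same; for a single reaction energy the median shift is 5.6 kcal/mol: at least twice a difference's 0.5 kcal/mol; the accuracy of either level is not what these counts test.

In this pair the difference changes by 0.8 kcal/mol, within the rule's 1.1 kcal/mol; and the trifluoromethyl member keeps the lower reaction energy from B3LYP/def2-SVP to B3LYP-D3(BJ)/def2-SVP.

How often such an estimate holds was counted on some computed cases of the class; for further cases it may hold less often.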